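The reactant `Fc1ccccc1[C:6]1=[CH:7][C@@H:1]2O[C@H:8]1[CH:4]=[CH:9]2` is a bicycle: a six-membered carbocycle spanned by a single oxygen atom, which divides it into two five-membered rings that share that oxygen. C1 and C8 are the bridgehead carbons; each carries one hydrogen and the oxygen bridge. C6 carries the aryl group, a phenyl ring with fluorine on the carbon next to the point of attachment, and C6 stands directly beside the bridgehead C8. C6 is double-bonded to C7, which carries one hydrogen. C4 and C9 make up the other alkene bridge, with one hydrogen on each and no substituent. The step is drawn as `Fc1ccccc1[C:6]1=[CH:7][C@@H:1]2O[C@H:8]1[CH:4]=[CH:9]2>>Fc1ccccc1-[c:6]1[cH:7][cH:1]o[cH:8]1.[CH:9]#[CH:4]`. The bridge of C4 and C9 leaves with its two hydrogens as acetylene, `[CH:9]#[CH:4]`, while the oxygen, C1, C7, C6 and C8 remain as the ring of the furan `Fc1ccccc1-[c:6]1[cH:7][cH:1]o[cH:8]1`. For this, two bonds must break: C1-C9 breaks and C8-C4 breaks. Each is a single bond from a bridgehead carbon to the unsubstituted bridge. The oxygen stays bonded to C1 and C8, and the aryl group stays on C6. No new bond forms between atoms that were unconnected, so one molecule simply falls into two. The other changes are changes of bond order. C1-C7 gains double-bond character, and C6-C8 gains double-bond character. C7-C6 drops to a single bond in the alternating drawing of the furan ring. C4-C9 gains triple-bond character. What remains to ask is how high the barrier to this fragmentation is. Energies are electronic, at B3LYP-D3(BJ)/def2-SVP; the barrier is counted from the minimum at the reactant end of the path; each number in a solvent rests on single points at the gas-phase geometries and is set against the gas phase; 0.5 kcal/mol or less counts as about the same. For the fragmentation, the calculation finds a barrier of 36.6 kcal/mol in the gas phase. In the conductor-like model acetonitrile raises the barrier by 0.1 kcal/mol and toluene leaves it unchanged to the tenth of a kcal/mol: both count as about the same as in the gas phase. In SMD acetonitrile raises the barrier by 1.2 kcal/mol and toluene raises it by 1.6 kcal/mol. For toluene SMD leaves the barrier 1.6 kcal/mol above the conductor-like model's, the larger of the two gaps between the models. Charges are IAO charges. The labelled atoms are the bridgehead carbons C1 and C8, the alkene carbons C4 and C9, and the ring carbons C6 and C7; at them C1-C9 and C8-C4 break, C1-C7 and C6-C8 gain double-bond character, C4-C9 gains triple-bond character, and C7-C6 drops to a single bond. The labelled atoms bear 0.12 e more charge, whatever its sign, at the transition state than at the reactant end of the path. Take 100 steps computed alike whose labelled atoms bear over 0.10 e more charge, signs aside, at the transition state: acetonitrile in the conductor-like model lowers the barrier in 64 of them, leaves it about the same in 21 and raises it in 15; this step is among the 21 with about the same barrier; in SMD acetonitrile raises this step's barrier.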